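`CC[c:4]1o[cH:3][cH:2][cH:6]1.c1cc(C[CH:5]=[O:1])co1`

What does putting a methoxy group on C4, in place of an ethyl group, do to this reaction with the aldehyde?

Start with what stays the same. Both reactions use the aldehyde `[O:1]=[CH:5]Cc1ccoc1`, whose carbonyl carbon is C5 and whose oxygen is O1. Both use a five-membered ring with one oxygen and the carbons C3, C2, C6 and C4. The ethyl member is drawn as `CC[c:4]1o[cH:3][cH:2][cH:6]1.c1cc(C[CH:5]=[O:1])co1>>CC[C@@:4]12O[C@@H:3]([CH:2]=[CH:6]1)[C@H:5](Cc1ccoc1)[O:1]2`, and the methoxy member as `CO[c:4]1o[cH:3][cH:2][cH:6]1.c1cc(C[CH:5]=[O:1])co1>>CO[C@:4]12O[C@H:3]([CH:2]=[CH:6]1)[C@@H:5](Cc1ccoc1)[O:1]2`. Read either one from left to right: C3-C5 forms and C4-O1 forms in the same step. C5-O1 drops to a single bond, and C2-C6 rises to a double bond. At the transition state of each member the reacting atoms form a ring of six atoms, and the shape is exo.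

Now the one thing that differs, the group on C4. It is attached directly to a reacting atom, one that gains a bond to O1. In the drawn products, C4 ends up bonded to the ring oxygen, to O1, to C6 and to its group. The methoxy product therefore has three oxygens on C4, and the ethyl product has two.

That leaves several questions. What happens to the barrier? What happens to the new bond at C4? Does the other new bond, at C3, respond as well?

For the energies, unless something else is named, barriers are counted from the separated molecules and given in electronic energy, in the gas phase, at ωB97M-V/def2-TZVP//B3LYP-D3(BJ)/def2-SVP. In the calculation, going from the ethyl member to the methoxy member lowers the barrier in electronic energy above the separated molecules at ωB97M-V/def2-TZVP//B3LYP-D3(BJ)/def2-SVP in the gas phase by 6.5 kcal/mol, from 20.9 kcal/mol to 14.4 kcal/mol.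

Now look inside the two transition states. Here charges are IAO charges and bond orders are Wiberg bond orders in the IAO basis, at B3LYP-D3(BJ)/def2-SVP. Begin at the atom that carries the group: C4-O1 at the transition state of the methoxy member, 2.17 Å, is longer than that bond at the transition state of the ethyl member, 2.04 Å. Then comes the other new bond: C3-C5 at the transition state of the methoxy member, 1.82 Å, is shorter than that bond at the transition state of the ethyl member, 1.86 Å.

Which of the two new bonds has come further in each member? For the ethyl group, C3-C5 is further along than C4-O1 at the transition state of the ethyl member. For the methoxy group, C3-C5 is further along than C4-O1 at the transition state of the methoxy member. As for the position along the path, the transition state is central in both members.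

Next, the two atoms that are joining at C4-O1. On the carbon, the charge on C4 at the transition state of the ethyl member, 0.32 e, is more negative than that at the transition state of the methoxy member, 0.48 e. On the oxygen, the charge on O1 at the transition state of the methoxy member, -0.57 e, is more negative than that at the transition state of the ethyl member, -0.51 e. At the other new bond, the two members are about the same in the charge on C3 and the charge on C5, all at the transition state.

Where does the step end? At the product, the reaction energy in electronic energy between the separate, relaxed molecules of the two sides at ωB97M-V/def2-TZVP//B3LYP-D3(BJ)/def2-SVP in the gas phase for the methoxy member, -7.6 kcal/mol, is lower than that for the ethyl member, -2.5 kcal/mol.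

How do the barrier and the C4-O1 distance at the transition state go in this pair?

In this pair the lower barrier in electronic energy above the separated molecules at ωB97M-V/def2-TZVP//B3LYP-D3(BJ)/def2-SVP in the gas phase goes with the longer C4-O1 distance at the transition state.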